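The left side is one molecule, `CN(C)C(=O)[C@@:4](C)([CH3:5])[O:1][CH:7]=[O:8]`. Its carbon C4 carries four groups: a dimethylamide group joined through its carbonyl carbon, an unlabelled methyl group, the methyl carbon C5 with its hydrogen H5, and the oxygen O1 of a formate group. C4 bears no hydrogen, and the unlabelled methyl group is drawn the same as C5 with its three hydrogens. O1 is joined to C7, which bears one hydrogen and the carbonyl oxygen O8. The right side holds two molecules, `CN(C)C(=O)[C:4](C)=[CH2:5]` and `[O:1]=[CH:7][OH:8]`. As drawn, from left to right, this step is an ester pyrolysis (syn elimination of an acid from a carboxylic or carbonic ester). The amide on the right side is unsaturated, with a methylene end at C5. The other molecule is formic acid, in which the former H5 is bonded to O8. Two bonds break, H5-C5 and C4-O1, and one new bond forms, H5-O8. H5 passes from C5 to O8. C5-C4 rises to a double bond. O1-C7 rises to a double bond, and C7-O8 drops to a single bond. At the transition state the reacting atoms form a ring of six atoms. A reaction energy is the difference between the separate, relaxed molecules of the two sides; all energies are electronic energies in the gas phase; one set of geometries, optimised at B3LYP-D3(BJ)/def2-SVP, serves both levels. For this step the calculation gives a reaction energy of 19.2 kcal/mol at B3LYP-D3(BJ)/def2-SVP and of 12.7 kcal/mol at B3LYP-D3(BJ)/def2-TZVP; that is a shift of -6.5 kcal/mol. In this class, with 220 steps counted, shifts run from -6.3 kcal/mol to -4.7 kcal/mol in eight cases of ten, with a median of -5.3 kcal/mol; this step, one of those counted, lies under that span. For a further step in this class, take 5.3 kcal/mol off its reaction energy at B3LYP-D3(BJ)/def2-SVP to estimate the one at B3LYP-D3(BJ)/def2-TZVP, usually to within 1.0 kcal/mol, that span's farthest reach from its median; such a margin covers the move from one level to the other and says nothing of the error left at the second. For this step the rule yields 19.2 kcal/mol less 5.3 kcal/mol, that is 13.9 kcal/mol, against 12.7 kcal/mol at B3LYP-D3(BJ)/def2-TZVP, a gap of 1.2 kcal/mol, outside the margin.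

How often such an estimate holds was counted on some computed cases of the class; for further cases it may hold less often.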